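`C/[C:6](O)=[C:4](C)/[CH:2]=[CH:7]/C`

Question: what does replacing the methyl group on C7 by an amino group do to the barrier of this ring closure and to its transition state?

The two reactants differ in one group. The methyl member is `C/[C:6](O)=[C:4](C)/[CH:2]=[CH:7]/C`, the amino member is `C/[C:6](O)=[C:4](C)/[CH:2]=[CH:7]/N`, and the varied group sits directly on C7. C7 is one of the two atoms that take on a new bond. The other is C6, which carries a hydroxyl group and a methyl group in both members. In both, C6-C7 forms and a four-membered carbon ring stands in the product, `C[C:6]1(O)[C:4](C)=[CH:2][CH:7]1C` or `C[C@@:6]1(O)[C:4](C)=[CH:2][C@@H:7]1N`. As drawn, C6-C4 drops to a single bond, C4-C2 rises to a double bond, and C2-C7 drops to a single bond. The reacting atoms C6, C4, C2 and C7 make up a ring of four atoms at the saddle point.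

Three things are open. How high is each barrier? How much of its change has C6-C7 made in each saddle point? What charge sits on C7 and on C6 there?

A word on the energies: unless something else is named, an energy here is an electronic energy at B3LYP-D3/TZVP in the gas phase, and a barrier is counted from the reactant as the data set optimised it on its own. The energies are the RGD1 data set's own, at B3LYP-D3/TZVP; the set assigned each saddle point to its reaction with a trained classifier and reports no path followed from any of them at a DFT level; bond orders and charges are ours, at B3LYP-D3(BJ)/def2-SVP on the data set's geometries. For the two barriers, the calculation finds that from the methyl member to the amino member the barrier in electronic energy at B3LYP-D3/TZVP in the gas phase (above the reactant as the data set optimised it on its own) goes down by 5.1 kcal/mol, from 47.3 kcal/mol to 42.2 kcal/mol.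

Now the two saddle points, side by side. For what follows, the charges are IAO charges and the bond orders are of Wiberg's kind, in the IAO basis, at B3LYP-D3(BJ)/def2-SVP on the data set's geometries. The bond to ask about is the new one at the substituted carbon, C6-C7: the share of its change in bond order that C6-C7 has made at the transition state of the methyl member, 50%, and that at the transition state of the amino member, 47%, are about the same. On the position of the saddle point between the two sides, the transition state is central in both members.

The varied group stands on C7, and the computed charges there are these: the charge on C7 at the transition state of the amino member, -0.03 e, is more positive than that at the transition state of the methyl member, -0.15 e. C6 is the other atom of the new bond, and for it the charge on C6 at the transition state of the methyl member, 0.23 e, is more positive than that at the transition state of the amino member, 0.17 e.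

As for the product side, the reaction energy in electronic energy at B3LYP-D3/TZVP in the gas phase (between the molecules of the two sides, each as the data set optimised it on its own) for the amino member, 15.4 kcal/mol, is higher than that for the methyl member, 13.7 kcal/mol.

Does the charge on C6 at the transition state go along with the barrier in this pair? In this pair the lower barrier in electronic energy at B3LYP-D3/TZVP in the gas phase goes with the less positive charge on C6 at the transition state.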